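Look at the reactant, `CC1O[CH:6]([OH:5])[CH2:8]O[C:4]1=[O:3]`, before anything else. You see a six-membered ring holding two oxygen atoms. C4 is the carbonyl carbon of an ester group, with O3 as its carbonyl oxygen. C6 carries a hydroxyl group, O5 with H5 on it, and is also bonded to a ring oxygen. C8 is the methylene group between C6 and the ester oxygen. A methyl group sits on the ring carbon next to C4.

Now the product, `CC(O[CH:6]=[O:5])[C:4]1([OH:3])[CH2:8]O1`. What has to happen to get there? C8-C4 forms, and with the oxygen that already joins these two carbons you get a three-membered ring. C6-C8 breaks, so the original ring opens. O5-H5 breaks and O3-H5 forms, which moves the hydrogen from the hydroxyl oxygen to the former carbonyl oxygen. C6-O5 rises to a double bond, leaving a formate ester, and C4-O3 drops to a single bond, leaving a hydroxyl group on the new small ring. Here is the whole change with its labels: `CC1O[CH:6]([OH:5])[CH2:8]O[C:4]1=[O:3]>>CC(O[CH:6]=[O:5])[C:4]1([OH:3])O[CH2:8]1`.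

What does the saddle point look like? The reacting atoms form a ring of six atoms there: C4, O3, H5, O5, C6 and C8. The saddle point and the minima on both sides of it were optimised at B3LYP-D3(BJ)/def2-SVP; the other levels are single points on those structures.

Two questions remain open. How high is the barrier for this step? And how does the number differ from one level to another? A word on conventions: barriers are counted from the minimum at the reactant end of the path; unless something else is named they are given in electronic energy, in the gas phase, at B3LYP-D3(BJ)/def2-SVP.

For the height of the barrier, with the saddle point and the minima on both sides kept as optimised at B3LYP-D3(BJ)/def2-SVP, the barrier in electronic energy above the minimum at the reactant end of the path in the gas phase comes to 67.0 kcal/mol at B3LYP-D3(BJ)/def2-SVP, 68.6 kcal/mol at M06-2X/def2-TZVP and 69.7 kcal/mol at ωB97M-V/def2-TZVP.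

What about the energy of the product end? At the geometry's own level you find a reaction energy in electronic energy between the minima at the two ends of the path at B3LYP-D3(BJ)/def2-SVP in the gas phase that comes to 18.3 kcal/mol. Next comes a reaction energy in electronic energy between the minima at the two ends of the path at M06-2X/def2-TZVP//B3LYP-D3(BJ)/def2-SVP in the gas phase that comes to 17.5 kcal/mol. The remaining level yields a reaction energy in electronic energy between the minima at the two ends of the path at ωB97M-V/def2-TZVP//B3LYP-D3(BJ)/def2-SVP in the gas phase that comes to 18.5 kcal/mol.

Now the shifts in the barrier, taken in the same order of levels. Set against B3LYP-D3(BJ)/def2-SVP, M06-2X/def2-TZVP//B3LYP-D3(BJ)/def2-SVP raises the barrier, counted from the minimum at the reactant end of the path, by 1.6 kcal/mol, both in electronic energy in the gas phase. Set against B3LYP-D3(BJ)/def2-SVP, ωB97M-V/def2-TZVP//B3LYP-D3(BJ)/def2-SVP raises the barrier, counted from the minimum at the reactant end of the path, by 2.7 kcal/mol, both in electronic energy in the gas phase.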